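Notes to self on what "the barrier" means for one cycloaddition. Start with the drawings. The diene is `Br[c:4]1[cH:6][cH:7][cH:3]o1`, a five-membered ring with one oxygen; C4 carries the bromine, C3 on the other side of the ring oxygen carries a hydrogen, and C6 and C7 are the two inner carbons. The partner is `[CH2:2]=[CH:1]/C(N)=[O+]/[B-](F)(F)F`: C1 sits next to the amide carbon, whose oxygen is bonded to the trifluoroborate group, and C2 is the methylene end. The product is `N/C(=[O+]\[B-](F)(F)F)[C@H:1]1[CH2:2][C@H:3]2[CH:7]=[CH:6][C@:4]1(Br)O2`. C4-C1 forms and C3-C2 forms. C6-C7 rises to a double bond, and C1-C2, C4-C6 and C3-C7 drop to single bonds. The reacting atoms form a ring of six at the saddle point, and the path is the endo one, with the amide carbonyl group s-cis to the C1-C2 double bond and with boron anti.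

What would one expect with no numbers at hand? The forecaster reasoned that boron on the oxygen pulls electron density out of the alkene and should speed the addition. It thought that the furan must give up part of its ring stabilisation on the way to the saddle point, so the barrier should stay clear of zero. For the reaction energy the forecaster argued that two new sigma bonds are set against that same lost stabilisation, and it expected the quaternary carbon with bromine to cost the product something more.

Convention before any energy: what follows is electronic energy at ωB97M-V/def2-TZVP on geometries from B3LYP-D3(BJ)/def2-SVP in the gas phase wherever nothing else is named, with each barrier counted from the separated molecules. For the saddle point the calculation finds a barrier in electronic energy above the separated molecules at ωB97M-V/def2-TZVP//B3LYP-D3(BJ)/def2-SVP in the gas phase that comes to 9.7 kcal/mol. On the height of that climb, the blind forecast of 12.0 kcal/mol for the barrier in electronic energy above the separated molecules at ωB97M-V/def2-TZVP//B3LYP-D3(BJ)/def2-SVP in the gas phase lies 2.3 kcal/mol over the calculated value. The product side comes out with a reaction energy of -19.0 kcal/mol in electronic energy between the separate, relaxed molecules of the two sides at ωB97M-V/def2-TZVP//B3LYP-D3(BJ)/def2-SVP in the gas phase. The blind forecast of -12.0 kcal/mol for the reaction energy in electronic energy between the separate, relaxed molecules of the two sides at ωB97M-V/def2-TZVP//B3LYP-D3(BJ)/def2-SVP in the gas phase lies 7.0 kcal/mol over the calculated value.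

Now the same saddle point in the other kinds of energy, one at a time. With the vibrations at their zero point, going from electronic energy to electronic energy with zero-point energy at B3LYP-D3(BJ)/def2-SVP in the gas phase raises the barrier, counted from the separated molecules, by 1.3 kcal/mol. Next, going from electronic energy to enthalpy at B3LYP-D3(BJ)/def2-SVP in the gas phase moves the barrier, counted from the separated molecules, by 0.7 kcal/mol, which counts as about the same. The following kind is free energy, where going from electronic energy to free energy (harmonic, 1 atm) at B3LYP-D3(BJ)/def2-SVP in the gas phase raises the barrier, counted from the separated molecules, by 15.2 kcal/mol. That leaves a barrier in free energy (harmonic, 1 atm) above the separated molecules at ωB97M-V/def2-TZVP//B3LYP-D3(BJ)/def2-SVP in the gas phase that comes to 25.0 kcal/mol. Treating the low modes after Grimme leads to a barrier in free energy (low modes after Grimme, 1 atm) above the separated molecules at ωB97M-V/def2-TZVP//B3LYP-D3(BJ)/def2-SVP in the gas phase that comes to 25.6 kcal/mol.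

Last item, the standard state. It is the reference concentration or pressure at which every species is counted, and for dissolved species the usual choice is one mole per litre in place of one atmosphere of gas. Quoted that way, the harmonic number is a barrier in free energy (harmonic, 1 M) above the separated molecules at ωB97M-V/def2-TZVP//B3LYP-D3(BJ)/def2-SVP in the gas phase that comes to 23.1 kcal/mol, and the Grimme variant is a barrier in free energy (low modes after Grimme, 1 M) above the separated molecules at ωB97M-V/def2-TZVP//B3LYP-D3(BJ)/def2-SVP in the gas phase that comes to 23.7 kcal/mol.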